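Start with `C[N:6]1[C:5]#[C:4][O:7][CH2:3]1` as drawn. It is a five-membered ring. N6 carries a methyl group and is bonded to the methylene carbon C3 on one side and to C5 on the other. C5 is triply bonded to C4, C4 is bonded to O7, and O7 is bonded back to C3. The methylene carbon therefore sits between a nitrogen and an oxygen, and the triple bond is held inside the ring.

The product is `C[N:6]=[C:5]=[C:4]=[O+:7][CH2-:3]`, an open chain. One bond breaks, C3-N6, and with it the ring is gone. C3 stays attached to O7 alone and is drawn with a negative formal charge, while O7 is drawn positive. The methyl group stays on N6 throughout, and the drawing now shows N6, C5, C4 and O7 joined by consecutive double bonds.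

The saddle point and the minima on both sides of it were optimised at B3LYP-D3(BJ)/def2-SVP, and the other levels are single points on those structures. How high is the barrier for opening this ring? How does the number differ between these levels? What does the dispersion term contribute?

A word on conventions comes before any energy: barriers are counted from the minimum at the reactant end of the path; unless something else is named they are given in electronic energy, in the gas phase, at B3LYP-D3(BJ)/def2-SVP.

For the ring opening, with the saddle point and the minima on both sides kept as optimised at B3LYP-D3(BJ)/def2-SVP, the barrier in electronic energy above the minimum at the reactant end of the path in the gas phase comes to 32.6 kcal/mol at B3LYP-D3(BJ)/def2-SVP, 32.6 kcal/mol at B3LYP/def2-SVP and 42.2 kcal/mol at M06-2X/def2-TZVP.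

The energies of reaction are a separate matter. At the geometry's own level the step has a reaction energy in electronic energy between the minima at the two ends of the path at B3LYP-D3(BJ)/def2-SVP in the gas phase that comes to 0.7 kcal/mol. With the dispersion term left out the calculation finds a reaction energy in electronic energy between the minima at the two ends of the path at B3LYP/def2-SVP//B3LYP-D3(BJ)/def2-SVP in the gas phase that comes to -0.8 kcal/mol. The third level yields a reaction energy in electronic energy between the minima at the two ends of the path at M06-2X/def2-TZVP//B3LYP-D3(BJ)/def2-SVP in the gas phase that comes to 12.3 kcal/mol.

Now the shifts in the barrier against the geometry's own level. As for dispersion, at B3LYP-D3(BJ)/def2-SVP, in electronic energy, the D3(BJ) dispersion term moves the barrier, counted from the minimum at the reactant end of the path, by 0.0 kcal/mol, which counts as about the same. For the third level, set against B3LYP-D3(BJ)/def2-SVP, M06-2X/def2-TZVP//B3LYP-D3(BJ)/def2-SVP raises the barrier, counted from the minimum at the reactant end of the path, by 9.6 kcal/mol, both in electronic energy in the gas phase.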